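The one bond to be made in `C[C:7](=[O:9])[N-:8][N+:1]#[C:4]c1ncco1>>C[c:7]1[o:9][c:4](-c2ncco2)[n:1][n:8]1` is C4-O9; no bond is broken outright, and three bonds change order: C4-N1, C7-O9 and N8-C7. The step drawn here, read from left to right, is a ring closure of an N-acyl nitrile imine to a 1,3,4-oxadiazole.

The reactant `C[C:7](=[O:9])[N-:8][N+:1]#[C:4]c1ncco1` is an open chain that runs from the carbonyl carbon C7 through N8 and N1 to C4. C7 bears a methyl group and a double bond to O9: this is an acetyl group on N8. N8 carries the formal negative charge and N1 the formal positive charge. N1 is drawn with a triple bond to C4. C4 has two neighbours as drawn: N1 and a carbon of an oxazole ring, the carbon that lies between that ring's nitrogen and its oxygen. O9 has C7 as its sole neighbour. The atoms that have to meet are O9 and C4, at the two ends of the same chain, and there is no second molecule on either side of the arrow.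

The product `C[c:7]1[n:8][n:1][c:4](-c2ncco2)[o:9]1` has a new ring of five atoms, closed by C4-O9 and aromatic as drawn, and it carries no formal charges. C7-O9 drops to a single bond and N8-C7 rises to a double bond. C4-N1 is drawn as a double bond of the new ring. C4 now bears O9 as its third neighbour and keeps the oxazole ring, and C7 keeps its methyl group. The bonds of the oxazole ring and of the methyl group are the same on both sides of the arrow.

On geometries from B3LYP-D3(BJ)/def2-SVP throughout: electronic energies in the gas phase, with barriers from the reactant at its lowest located minimum. Between B3LYP-D3(BJ)/def2-SVP and ωB97M-V/def2-TZVP this step's barrier moves by -2.4 kcal/mol: from 7.1 kcal/mol to 4.7 kcal/mol. For that change the class's median is -1.4 kcal/mol over 49 steps computed alike; eight of ten lie between -2.2 kcal/mol and -1.3 kcal/mol; this step lies under the lower end of that span. What to allow for on a next step of this class computed alike: 0.8 kcal/mol around the barrier at B3LYP-D3(BJ)/def2-SVP with the class's median added, as in eight of ten or more of these steps. On this step itself 7.1 kcal/mol with the median added gives 5.7 kcal/mol, 1.0 kcal/mol from the 4.7 kcal/mol at ωB97M-V/def2-TZVP: outside that allowance; without the median added the miss is 2.4 kcal/mol; this step is itself among the 49 steps counted.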